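How high is the barrier for this step, and what does its transition state look like?

Let us begin with what the forecaster could see, and what not. It had the structures, the bonds that change and what was asked, and it had no number from any calculation. The step as drawn is `O=[c:1]1[o:9][n:5][c:8](-[c:2]2ccc(-c3c(F)c(F)c(F)c(F)c3F)cc2)[o:4]1>>O=[C:1]=[O:9].Fc1c(F)c(F)c(-c2cc[c:2]([N:5]=[C:8]=[O:4])cc2)c(F)c1F`. As drawn, from left to right, this step is a loss of carbon dioxide from a dioxazolone to an isocyanate (the Lossen type).

Read the drawing with me before any energy comes in. The ring has five atoms: C1, O9, N5, C8 and O4. C1 also carries a carbonyl oxygen, and C8 carries the aryl ring through C2. That aryl ring bears a pentafluorophenyl ring at its para position. Four bonds are marked: C1-O4 breaks, N5-O9 breaks, C2-C8 breaks, and C2-N5 is the new bond. C1 leaves with O9 and its carbonyl oxygen as carbon dioxide. N5 stays bonded to C8, and C8 stays bonded to O4, so the aryl ring ends up on nitrogen. In the drawn products, O9-C1 rises to a double bond, and so does C8-O4.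

From this much, the forecaster reasoned that two new cumulated double bonds and carbon dioxide should make the step strongly downhill. It concluded that so large a driving force should give an early transition state. The forecaster pictured the ring bonds stretching at the saddle point, with the aryl shift trailing them. C2-C8 should then be lengthened only mildly, while C1-O4 should be well on its way to breaking. The forecaster thought the pentafluorophenyl ring should take electron density from the migrating aryl group and raise the barrier slightly. It inferred the height of the barrier from the thermal robustness it assumed for such rings. The forecaster guessed one figure for that barrier and one figure for each of the two distances.

Now to the calculation: unless something else is named, an energy here is an electronic energy at ωB97M-V/def2-TZVP on geometries from B3LYP-D3(BJ)/def2-SVP in the gas phase, and a barrier is counted from the minimum at the reactant end of the path. The step as a whole comes with a -41.5 kcal/mol reaction energy in electronic energy between the minima at the two ends of the path at ωB97M-V/def2-TZVP//B3LYP-D3(BJ)/def2-SVP in the gas phase. The climb along that path comes out as a 45.1 kcal/mol barrier in electronic energy above the minimum at the reactant end of the path at ωB97M-V/def2-TZVP//B3LYP-D3(BJ)/def2-SVP in the gas phase. The blind forecast of 35.0 kcal/mol for the barrier in electronic energy above the minimum at the reactant end of the path at ωB97M-V/def2-TZVP//B3LYP-D3(BJ)/def2-SVP in the gas phase came out 10.1 kcal/mol too low.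

Next, the geometry, one bond at a time. Take the link between the aryl ring and the ring carbon: the path opens with a C2-C8 distance of 1.46 Å at the reactant end of the path and passes through a C2-C8 distance of 1.53 Å at the transition state. The forecast of 1.62 Å for C2-C8 came out 0.09 Å too long, which counts as a hit. At the ring bond on C1, the optimised structures have a C1-O4 distance of 1.38 Å at the reactant end of the path and then a C1-O4 distance of 2.13 Å at the transition state. The forecast of 1.85 Å for C1-O4 came out 0.28 Å too short. The nitrogen-oxygen ring bond shows an N5-O9 distance of 1.40 Å at the reactant end of the path and then an N5-O9 distance of 1.93 Å at the transition state. The new bond to nitrogen shows a C2-N5 distance of 2.15 Å, and the path ends with a C2-N5 distance of 1.39 Å at the product end of the path.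

Distances alone leave open how far each bond has come, so we need a second measure. By bond order is meant the Wiberg bond order in the IAO basis, by charge the IAO charge, at B3LYP-D3(BJ)/def2-SVP. For the two oxygens of the ring, the path opens with O4 with a charge of -0.30 e at the reactant end of the path and the saddle point has O4 with a charge of -0.47 e at the transition state. The other ring oxygen shows O9 with a charge of -0.21 e at the reactant end of the path and then O9 with a charge of -0.30 e at the transition state. Among the breaking ring bonds, the bond order of C1-O4 at the transition state, 0.20, is smaller than that of N5-O9, 0.35. Toward the two product molecules, the saddle point carries a bond order of 1.50 for C8-O4 at the transition state and a bond order of 1.67 for O9-C1.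

Now follow the sequence along the path. The path has a single stage. Along the path C1-O4 changes before C2-C8, and along the path N5-O9 changes before C2-N5. At the saddle point itself, C2-N5 has covered 15% of the way to its product bond order at the transition state, and C2-C8 has covered 21% of the way to its product bond order. For the ring bonds, N5-O9 has covered 65% of the way to its product bond order, and C1-O4 has covered 80% of the way to its product bond order. On average the four forming and breaking bonds stand at 45% of their change in bond order, and the calculation reports a synchronicity of 0.59 at the transition state. The blind forecast that the transition state would be early does not hold: this is a central transition state.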